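Take the reaction as drawn, and read it before you think about any energy: `C[C:6]#[N+:5][O-:3].C[C:2](C(F)F)=[O:8]>>C[C:6]1=[N:5][O:3][C@@:2](C)(C(F)F)[O:8]1`. What sits on the atoms that matter? C6 carries a methyl group and is joined to N5, which bears the formal positive charge. N5 in turn holds O3, which bears the formal negative charge. In the other molecule, C2 is the carbonyl carbon, double-bonded to O8, and it carries a methyl group and a difluoromethyl group. On the right, C6, N5, O3, C2 and O8 make up a ring of five atoms. Two bonds form: C6-O8 and O3-C2. O8-C2 drops to a single bond, and C6-N5, drawn triple on the left, is drawn double on the right.

As drawn, from left to right, this step is a 1,3-dipolar cycloaddition of a nitrile oxide to a carbonyl group.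

So what is open? How high is the barrier of this step? And what do you mean by "the barrier" when one saddle point can be quoted as several numbers, all of them correct? You need a convention to start from, so take this one: here the level is ωB97M-V/def2-TZVP//B3LYP-D3(BJ)/def2-SVP in the gas phase, energies are told in electronic energy and a barrier is measured from the separated molecules, save where something else is named. For this saddle point the calculation gives a barrier of 8.7 kcal/mol at ωB97M-V/def2-TZVP//B3LYP-D3(BJ)/def2-SVP in the gas phase, in electronic energy, above the separated molecules.

Is that the one number to quote? Let us see what sits beside it, beginning with the level of theory. Keeping the structures of the saddle point and of the minima on both sides as B3LYP-D3(BJ)/def2-SVP gave them, the barrier in electronic energy above the separated molecules in the gas phase is 7.1 kcal/mol at B3LYP-D3(BJ)/def2-SVP, 9.8 kcal/mol at B3LYP-D3(BJ)/def2-TZVP, 10.5 kcal/mol at M06-2X/6-311+G(d,p), 11.8 kcal/mol at M06-2X/def2-TZVP and 8.7 kcal/mol at ωB97M-V/def2-TZVP.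

What does each change amount to, counted against the level that produced the geometries? Take them one at a time. In electronic energy in the gas phase, the change from B3LYP-D3(BJ)/def2-SVP to B3LYP-D3(BJ)/def2-TZVP//B3LYP-D3(BJ)/def2-SVP raises the barrier, counted from the separated molecules, by 2.7 kcal/mol. Next, in electronic energy in the gas phase, the change from B3LYP-D3(BJ)/def2-SVP to M06-2X/6-311+G(d,p)//B3LYP-D3(BJ)/def2-SVP raises the barrier, counted from the separated molecules, by 3.4 kcal/mol. And the third: in electronic energy in the gas phase, the change from B3LYP-D3(BJ)/def2-SVP to M06-2X/def2-TZVP//B3LYP-D3(BJ)/def2-SVP raises the barrier, counted from the separated molecules, by 4.7 kcal/mol.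

What about the surrounding medium? You have four cases to look at. At B3LYP-D3(BJ)/def2-SVP, in electronic energy, a conductor-like polarizable continuum model of acetonitrile in place of the gas phase raises the barrier, counted from the separated molecules, by 2.1 kcal/mol. Second case: at B3LYP-D3(BJ)/def2-SVP, in electronic energy, the SMD (solvation model based on density) continuum model of acetonitrile in place of the gas phase raises the barrier, counted from the separated molecules, by 1.9 kcal/mol. Third case: at B3LYP-D3(BJ)/def2-SVP, in electronic energy, a conductor-like polarizable continuum model of toluene in place of the gas phase raises the barrier, counted from the separated molecules, by 1.1 kcal/mol. Fourth case: at B3LYP-D3(BJ)/def2-SVP, in electronic energy, the SMD (solvation model based on density) continuum model of toluene in place of the gas phase raises the barrier, counted from the separated molecules, by 1.8 kcal/mol.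

And where does the step lead, once the ring of the product stands? The path ends with a -36.3 kcal/mol reaction energy at ωB97M-V/def2-TZVP//B3LYP-D3(BJ)/def2-SVP in the gas phase, in electronic energy, between the minima at the two ends of the path. The second figure is a -28.0 kcal/mol reaction energy at B3LYP-D3(BJ)/def2-SVP in the gas phase, in electronic energy, between the minima at the two ends of the path.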